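What has to happen to the bonds in this step, and what does its barrier come to in two kinds of calculation?

In `Brc1ccc([C:1](=[CH:11]/[CH:6]=[CH2:7])/[CH:5]=[CH:9]\[CH3:4])cc1>>Brc1ccc([C:1](/[CH:11]=[CH:6]\[CH3:7])=[CH:5]/[CH:9]=[CH2:4])cc1`, the bond to be made is H4-C7 and the bond to be broken is H4-C4. The step drawn here, read from left to right, is a [1,7]-sigmatropic hydrogen shift.

The reactant is an open-chain triene that carries one aryl substituent. Read its chain of seven carbons from end to end: C4, C9, C5, C1, C11, C6, C7. C4 is a methyl carbon, and it holds H4 along with two further hydrogens. C9 and C5 are joined by a double bond. C5 is joined to C1 by a single bond, and C1 is joined to C11 by a double bond. C11 is joined to C6 by a single bond, and C6 is joined to C7 by a double bond. C7 is a methylene end with two hydrogens. C1 is the one chain atom with no hydrogen: it bears the para-bromophenyl ring, and no bond of that ring changes.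

Between the two chain ends, the double bonds change places. C4-C9 rises to a double bond, C5-C1 rises to a double bond, and C11-C6 rises to a double bond. C9-C5 drops to a single bond, C1-C11 drops to a single bond, and C6-C7 drops to a single bond.

In the product, C7 is the methyl carbon and bears the former H4, while C4 is a methylene end with two hydrogens. Take the labels away and both sides are one and the same compound, `C=C/C=C(\C=C/C)c1ccc(Br)cc1`.

Both barriers are electronic energies in the gas phase, counted from the reactant at its lowest located minimum, on geometries from B3LYP-D3(BJ)/def2-SVP. The barrier of this step: 21.7 kcal/mol at B3LYP/def2-SVP; 20.8 kcal/mol at B3LYP-D3(BJ)/def2-SVP; the move, -0.9 kcal/mol. That move has a median of -2.3 kcal/mol in its class (151 steps computed alike) and runs from -5.0 kcal/mol to -0.9 kcal/mol in eight of ten: this step lies at the upper edge of that span. In eight of ten or more of these steps the class's median, added to the barrier at B3LYP/def2-SVP, gave the barrier at B3LYP-D3(BJ)/def2-SVP to within 2.7 kcal/mol: on a next step of the class computed alike allow for that much. Held against this step: the sum, 19.4 kcal/mol, lies 1.4 kcal/mol from the barrier at B3LYP-D3(BJ)/def2-SVP, 20.8 kcal/mol: inside the allowance.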